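`FC(F)(F)[CH2:8][CH2:9][O:4][CH:6]=[O:3]`

Six atoms make up the ring in which everything happens at the saddle point: H8, C8, C9, O4, C6 and O3. The starting material is the formate ester `O=COCCC(F)(F)F`, drawn with labels as `FC(F)(F)[CH2:8][CH2:9][O:4][CH:6]=[O:3]`. C8 carries the trifluoromethyl group and the hydrogen H8. Its neighbour C9 is the methylene carbon bound to the ester oxygen O4, and the formyl carbon C6 links O4 to the carbonyl oxygen O3.

Reading round the ring, H8-O3 forms, H8-C8 breaks and C9-O4 breaks. C8-C9 rises to a double bond, O4-C6 rises to a double bond, and C6-O3 drops to a single bond. What leaves is formic acid, `O=CO`, and what remains is the alkene `C=CC(F)(F)F`. The two oxygens of the formate swap roles in the process: the former carbonyl oxygen ends up holding the hydrogen.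

As somebody who makes compounds and reads such results from outside, I have plain questions. How high is the barrier for this elimination? How does the figure differ when the energy is taken at another level on the same set of optimised structures? And what does the elimination cost overall? A word on conventions comes ahead of any figure: energies are given in electronic energy at B3LYP-D3(BJ)/def2-SVP in the gas phase, unless something else is named, and a barrier is counted from the reactant at its lowest located minimum.

For the barrier itself, with the saddle point and the minima on both sides kept as optimised at B3LYP-D3(BJ)/def2-SVP, the barrier in electronic energy above the reactant at its lowest located minimum in the gas phase comes to 47.7 kcal/mol at B3LYP-D3(BJ)/def2-SVP, 47.9 kcal/mol at B3LYP/def2-SVP, 50.5 kcal/mol at B3LYP-D3(BJ)/6-31G(d), 53.1 kcal/mol at M06-2X/6-311+G(d,p), 53.1 kcal/mol at M06-2X/def2-TZVP and 49.0 kcal/mol at PBE0-D3(BJ)/def2-SVP.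

Now the energy of the reaction as a whole. The calculation gives a reaction energy in electronic energy between the separate, relaxed molecules of the two sides at B3LYP-D3(BJ)/def2-SVP in the gas phase that comes to 23.0 kcal/mol. With the dispersion term left out there is a reaction energy in electronic energy between the separate, relaxed molecules of the two sides at B3LYP/def2-SVP//B3LYP-D3(BJ)/def2-SVP in the gas phase that comes to 19.2 kcal/mol. The next level yields a reaction energy in electronic energy between the separate, relaxed molecules of the two sides at B3LYP-D3(BJ)/6-31G(d)//B3LYP-D3(BJ)/def2-SVP in the gas phase that comes to 26.0 kcal/mol. Then come a reaction energy in electronic energy between the separate, relaxed molecules of the two sides at M06-2X/6-311+G(d,p)//B3LYP-D3(BJ)/def2-SVP in the gas phase that comes to 20.9 kcal/mol and a reaction energy in electronic energy between the separate, relaxed molecules of the two sides at M06-2X/def2-TZVP//B3LYP-D3(BJ)/def2-SVP in the gas phase that comes to 20.6 kcal/mol. The remaining level has a reaction energy in electronic energy between the separate, relaxed molecules of the two sides at PBE0-D3(BJ)/def2-SVP//B3LYP-D3(BJ)/def2-SVP in the gas phase that comes to 26.1 kcal/mol.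

Back to the barrier, and to how each level stands against the one that supplied the structures. On the dispersion term, at B3LYP-D3(BJ)/def2-SVP, in electronic energy, the D3(BJ) dispersion term moves the barrier, counted from the reactant at its lowest located minimum, by 0.2 kcal/mol, which counts as about the same. Set against B3LYP-D3(BJ)/def2-SVP, B3LYP-D3(BJ)/6-31G(d)//B3LYP-D3(BJ)/def2-SVP raises the barrier, counted from the reactant at its lowest located minimum, by 2.8 kcal/mol, both in electronic energy in the gas phase. Set against B3LYP-D3(BJ)/def2-SVP, M06-2X/6-311+G(d,p)//B3LYP-D3(BJ)/def2-SVP raises the barrier, counted from the reactant at its lowest located minimum, by 5.4 kcal/mol, both in electronic energy in the gas phase. Set against B3LYP-D3(BJ)/def2-SVP, M06-2X/def2-TZVP//B3LYP-D3(BJ)/def2-SVP raises the barrier, counted from the reactant at its lowest located minimum, by 5.4 kcal/mol, both in electronic energy in the gas phase. Set against B3LYP-D3(BJ)/def2-SVP, PBE0-D3(BJ)/def2-SVP//B3LYP-D3(BJ)/def2-SVP raises the barrier, counted from the reactant at its lowest located minimum, by 1.3 kcal/mol, both in electronic energy in the gas phase.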